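In `C[c:7]1[cH:2][cH:4]c(=O)o[cH:9]1.CN(C)C(=O)[C:3]#[CH:6]>>CN(C)C(=O)[C:3]1=[CH:6][C@@H:4]2C(=O)O[C@H:9]1[C:7](C)=[CH:2]2`, the bonds you have to make are C4-C6 and C9-C3. What has to break? As drawn, no bond is lost outright, and the rest of the change lies in bond orders. C6-C3 drops from a triple to a double bond, C4-C2 and C7-C9 each drop to a single bond, and C2-C7 rises to a double bond. Where do the groups end up? The methyl group stays on C7 and the dimethylamide group stays on C3. The new bond C9-C3 joins the carbon next to the ring oxygen to the alkyne carbon that carries the amide. The new bond C4-C6 joins the carbon next to the carbonyl group to the alkyne carbon that carries hydrogen. The carbonyl carbon and the ring oxygen remain between C4 and C9, so the six-membered ring of the pyrone ends up bridged by C3 and C6. As drawn, from left to right, this step is a Diels-Alder reaction of a 2-pyrone with an alkyne.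

The saddle point and the minima on both sides were optimised at B3LYP-D3(BJ)/def2-SVP. Every other level in this case is a single point on those structures. Three questions are open. How high is the barrier at the level of the optimisation? What energy separates the two sides? And what do the other levels give for both numbers?

Start with the level of the optimisation. The level is B3LYP-D3(BJ)/def2-SVP in the gas phase and the energies are given in electronic energy, unless something else is named; a barrier is counted from the separated molecules. How high is the saddle point? The calculation gives a 12.6 kcal/mol barrier in electronic energy above the separated molecules at B3LYP-D3(BJ)/def2-SVP in the gas phase. For the two sides of the step, you get a reaction energy of -42.1 kcal/mol in electronic energy between the separate, relaxed molecules of the two sides at B3LYP-D3(BJ)/def2-SVP in the gas phase.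

Now take the same structures to a second level. What becomes of the barrier? This single point yields a 14.8 kcal/mol barrier in electronic energy above the separated molecules at M06-2X/6-31G(d)//B3LYP-D3(BJ)/def2-SVP in the gas phase. The two sides come out with a reaction energy of -45.6 kcal/mol in electronic energy between the separate, relaxed molecules of the two sides at M06-2X/6-31G(d)//B3LYP-D3(BJ)/def2-SVP in the gas phase. Set against B3LYP-D3(BJ)/def2-SVP, M06-2X/6-31G(d)//B3LYP-D3(BJ)/def2-SVP raises the barrier, counted from the separated molecules, by 2.2 kcal/mol, both in electronic energy in the gas phase.

One level remains, again on the structures from the optimisation. And the saddle point now? You have an 18.4 kcal/mol barrier in electronic energy above the separated molecules at ωB97X-D/6-311+G(d,p)//B3LYP-D3(BJ)/def2-SVP in the gas phase. For the two sides, the single points give a reaction energy of -43.6 kcal/mol in electronic energy between the separate, relaxed molecules of the two sides at ωB97X-D/6-311+G(d,p)//B3LYP-D3(BJ)/def2-SVP in the gas phase. Set against B3LYP-D3(BJ)/def2-SVP, ωB97X-D/6-311+G(d,p)//B3LYP-D3(BJ)/def2-SVP raises the barrier, counted from the separated molecules, by 5.8 kcal/mol, both in electronic energy in the gas phase.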